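`CC[C:3](=O)[O:6]/[CH:9]=[N:1]/C`

The drawing puts a propanoyl group on O6 and a methyl group on N1, with a single hydrogen on C9, the carbon that links these two atoms: `CC[C:3](=O)[O:6]/[CH:9]=[N:1]/C>>CC[C:3](=O)[N:1](C)[CH:9]=[O:6]`. The step drawn here, read from left to right, is a Mumm rearrangement. The reactant is an open chain: C3, the carbonyl carbon of the propanoyl group, is singly bonded to O6, O6 is singly bonded to C9, and C9 is doubly bonded to N1. The product is an imide whose nitrogen N1 carries three carbons: C3, C9 and the methyl carbon. N1-C3 forms and O6-C3 breaks, as C3 passes from oxygen to nitrogen. C9-O6 rises to a double bond and C9-N1 drops to a single bond, leaving C9 as the carbon of a formyl group. All barriers rest on electronic energies from B3LYP-D3(BJ)/def2-SVP; every structure stays as optimised in the gas phase; a solvent model changes the energy alone; every barrier is taken from the reactant at its lowest located minimum. In a conductor-like polarizable continuum model of acetonitrile this step's barrier is 19.6 kcal/mol; in the SMD (solvation model based on density) continuum model of acetonitrile it is 19.2 kcal/mol: the change of model shifts the barrier by -0.4 kcal/mol. Across the 155 steps counted in this class, the shift of the barrier has -0.5 kcal/mol as its median and -0.8 kcal/mol to -0.3 kcal/mol as the span of eight in ten; this step belongs to those counted and lies within that span. With a further step of the class in view, take 0.5 kcal/mol off its barrier in the conductor-like model of acetonitrile to estimate the one in the SMD model of acetonitrile; that estimate has a margin of 0.3 kcal/mol, the span's greatest distance from the median; the margin tells how well the one model's barrier can stand in for the other's, nothing on either model's accuracy; more than half of the median shift is margin here (0.3 kcal/mol of 0.5 kcal/mol): the direction carries to a further step, the size much less so. With this step's own numbers the rule reads 19.6 kcal/mol less 0.5 kcal/mol, or 19.1 kcal/mol; computed in the SMD model of acetonitrile, the barrier is 19.2 kcal/mol; the two lie 0.1 kcal/mol apart, inside the margin; without the 0.5 kcal/mol of the rule the gap is 0.4 kcal/mol.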